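`COC[C@@H:7](C(=O)OC)[CH2:6][O:2][C:1](SC)=[S:9]`

Ring first: at the saddle point the reacting atoms H7, C7, C6, O2, C1 and S9 form a ring of six atoms, in the step `COC[C@@H:7](C(=O)OC)[CH2:6][O:2][C:1](SC)=[S:9]>>COC[C:7](C(=O)OC)=[CH2:6].CS[C:1](=[O:2])[SH:9]`.

The step drawn here, read from left to right, is a Chugaev elimination.

Reading the drawn sides, C7 carries H7, the ester group, the methoxymethyl arm and C6. C6 is bonded to O2, and O2 to C1. C1 holds the methylsulfanyl group and the doubly bonded sulfur S9. Walk round the ring. H7-S9 forms. H7-C7 breaks, and C6-O2 breaks. C7-C6 rises to a double bond, O2-C1 rises to a double bond, and C1-S9 drops to a single bond. The two pieces that leave the step are `[CH2:6]=[C:7](COC)C(=O)OC`, with C6 now a methylene end, and `CS[C:1](=[O:2])[SH:9]`, with S9 now carrying the former H7 and C1 keeping its methylsulfanyl group.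

The geometry belongs to one level: the saddle point and the minima on both sides were optimised at B3LYP-D3(BJ)/def2-SVP in the gas phase. Every other level in these notes is a single point on those same structures. Open questions for later me: how high is the barrier of this step, how far does that number differ from level to level, and what energy separates the two sides?

For these notes, energies are given in electronic energy at B3LYP-D3(BJ)/def2-SVP in the gas phase, unless something else is named, and a barrier is counted from the reactant at its lowest located minimum.

Shifts come before the barriers. The opening comparison keeps the basis set and takes the dispersion term off. In electronic energy in the gas phase, the change from B3LYP-D3(BJ)/def2-SVP to B3LYP/def2-SVP//B3LYP-D3(BJ)/def2-SVP moves the barrier, counted from the reactant at its lowest located minimum, by 0.4 kcal/mol, which counts as about the same. Now keep the functional and swap the basis set. In electronic energy in the gas phase, the change from B3LYP-D3(BJ)/def2-SVP to B3LYP-D3(BJ)/6-31G(d)//B3LYP-D3(BJ)/def2-SVP raises the barrier, counted from the reactant at its lowest located minimum, by 1.3 kcal/mol. Back on the basis set of the geometry, swap the functional. In electronic energy in the gas phase, the change from B3LYP-D3(BJ)/def2-SVP to PBE0-D3(BJ)/def2-SVP//B3LYP-D3(BJ)/def2-SVP raises the barrier, counted from the reactant at its lowest located minimum, by 1.6 kcal/mol. Two levels remain, and they share a basis set. In electronic energy in the gas phase, the change from B3LYP-D3(BJ)/def2-SVP to M06-2X/def2-TZVP//B3LYP-D3(BJ)/def2-SVP raises the barrier, counted from the reactant at its lowest located minimum, by 6.8 kcal/mol. The other of the pair is next. In electronic energy in the gas phase, the change from B3LYP-D3(BJ)/def2-SVP to ωB97X-D/def2-TZVP//B3LYP-D3(BJ)/def2-SVP raises the barrier, counted from the reactant at its lowest located minimum, by 3.9 kcal/mol.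

Now the barriers, in the same order of levels. The reference for all those shifts is a 35.5 kcal/mol barrier in electronic energy above the reactant at its lowest located minimum at B3LYP-D3(BJ)/def2-SVP in the gas phase. Beside it stands a 35.2 kcal/mol barrier in electronic energy above the reactant at its lowest located minimum at B3LYP/def2-SVP//B3LYP-D3(BJ)/def2-SVP in the gas phase. With the swapped basis set, the calculation gives a 36.9 kcal/mol barrier in electronic energy above the reactant at its lowest located minimum at B3LYP-D3(BJ)/6-31G(d)//B3LYP-D3(BJ)/def2-SVP in the gas phase. The swapped functional brings a 37.2 kcal/mol barrier in electronic energy above the reactant at its lowest located minimum at PBE0-D3(BJ)/def2-SVP//B3LYP-D3(BJ)/def2-SVP in the gas phase. The shared-basis pair opens with a 42.3 kcal/mol barrier in electronic energy above the reactant at its lowest located minimum at M06-2X/def2-TZVP//B3LYP-D3(BJ)/def2-SVP in the gas phase. It closes with a 39.5 kcal/mol barrier in electronic energy above the reactant at its lowest located minimum at ωB97X-D/def2-TZVP//B3LYP-D3(BJ)/def2-SVP in the gas phase.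

Now the two sides of the step, once more level by level. The reference this time is a reaction energy in electronic energy between the separate, relaxed molecules of the two sides at B3LYP-D3(BJ)/def2-SVP in the gas phase that comes to 12.8 kcal/mol. Beside it stands a reaction energy in electronic energy between the separate, relaxed molecules of the two sides at B3LYP/def2-SVP//B3LYP-D3(BJ)/def2-SVP in the gas phase that comes to 3.8 kcal/mol. The swapped basis set brings a reaction energy in electronic energy between the separate, relaxed molecules of the two sides at B3LYP-D3(BJ)/6-31G(d)//B3LYP-D3(BJ)/def2-SVP in the gas phase that comes to 15.2 kcal/mol. The swapped functional brings a reaction energy in electronic energy between the separate, relaxed molecules of the two sides at PBE0-D3(BJ)/def2-SVP//B3LYP-D3(BJ)/def2-SVP in the gas phase that comes to 16.2 kcal/mol. The shared-basis pair opens with a reaction energy in electronic energy between the separate, relaxed molecules of the two sides at M06-2X/def2-TZVP//B3LYP-D3(BJ)/def2-SVP in the gas phase that comes to 11.0 kcal/mol. It closes with a reaction energy in electronic energy between the separate, relaxed molecules of the two sides at ωB97X-D/def2-TZVP//B3LYP-D3(BJ)/def2-SVP in the gas phase that comes to 8.6 kcal/mol.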